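Start with what you can read off the drawing, the groups on and next to the reacting atoms: `c1cncc(-c2ccc[c:4]([N:5]=[N+:7]=[N-:9])[n:8]2)c1>>c1cncc(-c2ccc[c:4]3[n:5][n:7][n:9][n:8]23)c1`. As drawn, from left to right, this step is an azide-tetrazole ring closure. What sits on C4? An azido group, the chain N5, N7, N9, bonded to C4 through N5 and drawn with a formal positive charge on N7 and a formal negative charge on N9. And what stands beside C4? The ring nitrogen N8, a member of the same pyridine ring. The other ring carbon bonded to N8 carries a second pyridine ring, with one carbon between that ring's nitrogen and the point of attachment. Which bond is new? N8-N9, the one bond that forms; as drawn, no bond breaks. The chain's end atom N9 is now bonded to the ring nitrogen, and a five-membered ring of C4, N5, N7, N9 and N8 closes, a tetrazole ring that shares C4 and N8 with the pyridine ring. N8 now has three ring bonds, to C4, to N9 and to the carbon that bears the second pyridine ring. In the product, every atom is drawn without a formal charge. What of C4-N5? Drawn single in the reactant, it gains double-bond character as a bond of the new ring. And N7-N9, drawn double in the reactant, stands as a bond of the new ring in the product. Nothing was optimised in a solvent model: the gas-phase geometries are kept, and the energy in such a model is computed on them as they are; the level is B3LYP-D3(BJ)/def2-SVP throughout, and the kind of energy is electronic; barriers are heights above the reactant at its lowest located minimum. For this step the calculation gives a barrier of 20.8 kcal/mol in the gas phase and of 19.6 kcal/mol in a conductor-like polarizable continuum model of acetonitrile, and the shift is -1.2 kcal/mol. Across the 414 steps counted in this class, the median shift of the barrier is -1.2 kcal/mol; eight of ten lie between -1.8 kcal/mol and -0.5 kcal/mol; this step is one of the counted; it lies within that span. If a further step of this class is in question, the barrier in the gas phase less 1.2 kcal/mol serves as the estimate of the one in the conductor-like model of acetonitrile, the margin being 0.7 kcal/mol (so far does the span reach from its median); no error of a continuum model is in that margin, only the spread of the shift; at 0.7 kcal/mol the margin is over half of the median's 1.2 kcal/mol: the rule says which way the barrier shifts rather than how far. For the step at hand, 20.8 kcal/mol less 1.2 kcal/mol gives 19.6 kcal/mol, the very value computed in the conductor-like model of acetonitrile, to the tenth; the barrier in the gas phase, left as it is, lies 1.2 kcal/mol from the value computed in the conductor-like model of acetonitrile.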